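Groups first, as drawn in `[H]/N=C(/C)[NH:4][O:1][CH2:3]C>>[H]/N=C(/C)[N@H+:4]([O-:1])[CH2:3]C`: O1 carries an ethyl group through its methylene carbon C3, and N4 carries one hydrogen and a carbon with a methyl group and a double bond to an N-H nitrogen. The steps of one class all share one pattern of changing bonds between the same elements; in this step a carbon-nitrogen bond forms and a carbon-oxygen bond breaks; the members are steps that start from one molecule, taken from two public data sets and computed anew. Of a structure only the changing bonds, and which of them have an atom in common, decide on membership; 10 non-hydrogen atoms is the largest member's size.

The reactant is an open chain with no ring. N4 and O1 are formally neutral, and O1 stands between N4 and C3 with one single bond to each. Reactant and product are isomers: one molecule on each side, the same atoms, no net charge. The C3-O1 bond breaks and the C3-N4 bond forms, both at C3, which leaves the ethyl group on the atom next to the one that carried it. The product has the new C3-N4 bond. N4 now bears four different neighbours and a formal positive charge, and the drawing fixes one hand at this centre. O1 now bears N4 as its one neighbour and a formal negative charge.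

B3LYP-D3(BJ)/def2-SVP, gas phase, for energies, geometries and harmonic frequencies alike; in this class one molecule passes through the saddle point, and both barriers count from the minimum at the reactant end of the path. Zero-point energy is what a molecule's vibrations keep at absolute zero; a barrier takes in its change from starting point to saddle point. This step has an electronic barrier of 78.6 kcal/mol; with zero-point energy it stands at 76.3 kcal/mol: a correction of -2.3 kcal/mol. 111 steps of the class are counted: their median correction is -1.9 kcal/mol, and four of five run from -2.2 kcal/mol to -1.4 kcal/mol; this step's correction lies under that range. With 1.9 kcal/mol taken off, the electronic barrier met the barrier with zero-point energy within 0.5 kcal/mol in at least four of five counted steps; the same serves for a further step of the class. Here: 78.6 kcal/mol less 1.9 kcal/mol leaves 76.7 kcal/mol, against 76.3 kcal/mol computed: 0.4 kcal/mol apart, inside the margin; the margin is the longer of that range's two sides from the median, so a step beyond the end nearer the median can still lie inside it.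

How often such an estimate holds was counted on some computed cases of the class; for further cases it may hold less often.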